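What does this step do to its atoms, and what margin do I keep on a further step of its kind?

Let us begin with the groups at the reacting atoms, which the drawn reaction gives directly: `[CH3:8][OH:4].c1ccc(/[N:7]=[CH:9]/c2ccncc2)cc1>>[CH2:8]=[O:4].c1ccc([NH:7][CH2:9]c2ccncc2)cc1`. As drawn, from left to right, this step is an uncatalysed transfer of two hydrogens from an alcohol to an imine. The alcohol is methanol, `[CH3:8][OH:4]`: its carbon, C8, bears three hydrogens, H8 among them, and its oxygen, O4, bears H4. The imine is `[CH:9](=[N:7]\c1ccccc1)/c1ccncc1`. Its nitrogen, N7, bears a phenyl ring. Its carbon, C9, bears one hydrogen and a pyridine ring, joined through the ring carbon opposite the ring nitrogen. On the product side stand formaldehyde, `C=O`, and the amine `c1ccc(NCc2ccncc2)cc1`.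

Now take the two hydrogens one at a time. H8 passes from the alcohol carbon to the imine carbon: H8-C8 breaks, and H8-C9 is a new bond. H4 passes from the alcohol oxygen to the imine nitrogen: O4-H4 breaks, and H4-N7 is a new bond. Between the heavier atoms, C8-O4 rises to a double bond and C9-N7 drops to a single bond.

In formaldehyde, O4 bears no hydrogen and is bonded to C8 alone, and C8 bears two hydrogens. In the amine, C9 is a methylene carbon, bearing the former H8, its original hydrogen, the pyridine ring and N7. N7 there bears the former H4, the phenyl ring and C9.

The energies are electronic, in the gas phase; one set of geometries, optimised at B3LYP-D3(BJ)/def2-SVP, serves both levels; reaction energies are differences between the separate, relaxed molecules of the two sides. This step's reaction energy reads -1.6 kcal/mol at B3LYP-D3(BJ)/def2-SVP and 1.0 kcal/mol at B3LYP-D3(BJ)/def2-TZVP; the shift is +2.6 kcal/mol; so the reaction energy changes sign with the level. Over 168 counted steps of this class, the median shift is +2.1 kcal/mol and eight of ten fall between +1.2 kcal/mol and +3.2 kcal/mol; this step, one of those counted, lies inside that span. Given a further step of the class, add 2.1 kcal/mol to its reaction energy at B3LYP-D3(BJ)/def2-SVP to estimate the one at B3LYP-D3(BJ)/def2-TZVP, usually to within 1.1 kcal/mol, that span's farthest reach from its median; that margin is on the change of level alone. On this step: -1.6 kcal/mol plus 2.1 kcal/mol gives 0.5 kcal/mol, against 1.0 kcal/mol at B3LYP-D3(BJ)/def2-TZVP; the two values lie 0.5 kcal/mol apart, inside the margin.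

How often such an estimate holds was counted on some computed cases of the class; for further cases it may hold less often.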